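The question is which number counts as the barrier of the step `CC(=O)[N-:3]/[N+:4](C)=[N:1]/C.C[C:9]#[C:7]C(F)(F)F>>CC(=O)[N:3]1[N:4](C)[N:1](C)[C:7](C(F)(F)F)=[C:9]1C`.

In the azimine, N3 carries the formal negative charge and an acetyl group, the central N4 carries the formal positive charge and a methyl group, and N1 carries a methyl group and is double-bonded to N4. In the alkyne, C7 bears the trifluoromethyl group and C9 bears a methyl group. The product joins N1 to C7 and N3 to C9, so a ring of five atoms closes: N1-C7 forms, N3-C9 forms, N1-N4 drops to a single bond, and the triple bond C7-C9 becomes a double bond. The step drawn here, read from left to right, is a 1,3-dipolar cycloaddition of an azimine to an alkyne.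

How high does the saddle point of this step lie? How does the number move from one kind of energy to the next? And from which zero is it counted?

Unless something else is named, an energy here is an electronic energy at ωB97M-V/def2-TZVP on geometries from B3LYP-D3(BJ)/def2-SVP in the gas phase, and a barrier is counted from the separated molecules. The starting figure is a barrier of 7.0 kcal/mol in electronic energy above the separated molecules at ωB97M-V/def2-TZVP//B3LYP-D3(BJ)/def2-SVP in the gas phase. The next kind of energy brings a barrier of 8.4 kcal/mol in electronic energy with zero-point energy above the separated molecules at ωB97M-V/def2-TZVP//B3LYP-D3(BJ)/def2-SVP in the gas phase. Then comes a barrier of 7.7 kcal/mol in enthalpy above the separated molecules at ωB97M-V/def2-TZVP//B3LYP-D3(BJ)/def2-SVP in the gas phase. The free energy gives a barrier of 22.3 kcal/mol in free energy (harmonic, 1 atm) above the separated molecules at ωB97M-V/def2-TZVP//B3LYP-D3(BJ)/def2-SVP in the gas phase.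

The treatment of low modes after Grimme gives each vibration an entropy between that of a harmonic oscillator and that of a free rotor, the closer to the rotor the softer the vibration, while zero-point energy and enthalpy stay harmonic. This treatment gives a barrier of 22.5 kcal/mol in free energy (low modes after Grimme, 1 atm) above the separated molecules at ωB97M-V/def2-TZVP//B3LYP-D3(BJ)/def2-SVP in the gas phase. A change of standard state brings a barrier of 20.4 kcal/mol in free energy (harmonic, 1 M) above the separated molecules at ωB97M-V/def2-TZVP//B3LYP-D3(BJ)/def2-SVP in the gas phase. Both treatments applied at once bring a barrier of 20.6 kcal/mol in free energy (low modes after Grimme, 1 M) above the separated molecules at ωB97M-V/def2-TZVP//B3LYP-D3(BJ)/def2-SVP in the gas phase.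

So far every barrier has started from the separated molecules. The two partners also form a complex, and this minimum is a second starting point. Counted from it, the step has a barrier of 15.9 kcal/mol in electronic energy above the complex of the two partners at ωB97M-V/def2-TZVP//B3LYP-D3(BJ)/def2-SVP in the gas phase. The free energy from the same zero comes to a barrier of 18.2 kcal/mol in free energy (harmonic, 1 M) above the complex of the two partners at ωB97M-V/def2-TZVP//B3LYP-D3(BJ)/def2-SVP in the gas phase.

How far apart do the two zeros lie? Counted from the complex of the two partners the barrier in electronic energy at B3LYP-D3(BJ)/def2-SVP in the gas phase is 13.6 kcal/mol higher than counted from the separated molecules. The depth of the complex is no sharp number here: in a double-zeta basis close partners borrow each other's basis functions, and that lowers both the complex and the transition state by a few kcal/mol against the separated molecules.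

Where does the step lead? The path has a reaction energy of -51.2 kcal/mol in electronic energy between the minima at the two ends of the path at ωB97M-V/def2-TZVP//B3LYP-D3(BJ)/def2-SVP in the gas phase. The same path has a reaction energy of -49.2 kcal/mol in electronic energy between the minima at the two ends of the path at B3LYP-D3(BJ)/def2-SVP in the gas phase. The step has a reaction energy of -67.6 kcal/mol in electronic energy between the separate, relaxed molecules of the two sides at ωB97M-V/def2-TZVP//B3LYP-D3(BJ)/def2-SVP in the gas phase.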